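Bonds first, in this step: `[RhH2+:4]<-1<-2(<-[CH:5](c3c(nn(C)c(=O)c3[NH:2]CC)C)=[CH2:6]2)(<-[OH:3]C)<-[P:7](c2ccccc2)(c2ccccc2)CC[P:1]1(c1ccccc1)c1ccccc1>>[RhH+:4]<-1([C@H:5](c2c(c(n(nc2C)C)=O)[NH:2]CC)[CH3:6])(<-[OH:3]C)<-[P:1](CC[P:7]1(c1ccccc1)c1ccccc1)(c1ccccc1)c1ccccc1`
C6-H4 forms, and Rh4-H4 and Rh4-C6 pass into an agostic contact. The step is a hydride shift from a cationic rhodium dihydride to the end carbon of a bound alkene. The side-on alkene is C5-C6, and C5 carries a six-membered ring with a pair of adjacent ring nitrogens, a ring carbonyl, two methyl groups and an ethylamino group whose nitrogen is N2. The source of the coordinates and energies is OrbMol v2 (a neural network potential). The ligands of Rh4 at the start include bis(diphenylphosphino)ethane and methanol. P1 and P7 each hold a pair of phenyl groups, and their two-carbon bridge closes a five-membered chelate ring with Rh4. At the start the alkene is already lined up with the bond from Rh4 to H4. In the product form C5 sits on Rh4 as an alkyl carbon, C6 has become a methyl group, and the methanol stays on the metal.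

The forecaster worked from the drawing, the type of step and a note on the start, with no number in hand. It took H4 to be already in line with the alkene, pictured a short slide onto C6 through a four-centre arrangement, and judged hydride transfer on an electron-poor cationic centre to be easy. It added that the phosphorus and hydride partners loosened Rh4-H4, and it called the barrier low. It reasoned that C6, the unsubstituted terminus, took the hydrogen and left C5 as a secondary alkyl on the metal, helped a little by the electron-rich ring but crowded against the phenyl groups, a cost paid at both saddle and product. It set the lost side-on donation and the open site, only partly repaired by an agostic contact or the ring, against a strong new carbon-hydrogen bond and a metal-carbon bond, and it settled on a fair drop downhill. It placed the saddle fairly early, with Rh4-H4 stretched only a little.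

Energies next. OrbMol v2 was fitted to ωB97M-V/def2-TZVPD; a small network trained at that level on similar steps corrected the electronic energies. The whole carries one positive charge in all, with no counterion. Gas-phase electronic energy is meant, measured from the starting form. The hydrogen crosses a 2.9 kcal/mol barrier. A single initial conformer lies behind the barrier. The end lies 2.7 kcal/mol below the start. The guess for the barrier, 7.0 kcal/mol, ended up 4.1 kcal/mol too high. The guess for end minus start, -6.0 kcal/mol, came out 3.3 kcal/mol too low.

Now the lengths, starting with the moving hydrogen. Rh4-H4 goes from 1.57 Å through 1.61 Å in the transition state to 1.86 Å. On Rh4-H4 at the saddle the forecaster said 1.66 Å, which is 0.05 Å too long. No length is given for C6-H4 at the transition state, where the method is less sure. In the product form C6-H4 comes to 1.18 Å. At the end H4 and C6 are held by Rh4 in an agostic contact that is not drawn. At the transition state Rh4-C6 stands at 2.22 Å; it is 2.24 Å in the reactant form and 2.33 Å in the product form. Rh4-C5 is 2.19 Å in the transition structure and 2.10 Å in the product form. C5-C6 comes to 1.43 Å at the saddle point, against 1.38 Å in the reactant form and 1.50 Å in the product form. Then the phosphorus atoms. Rh4-P1 passes from 2.39 Å in the reactant form to 2.34 Å at the transition state and to 2.24 Å in the product form. At the transition state Rh4-P7 measures 2.30 Å; it is 2.27 Å in the reactant form and 2.35 Å in the product form. Off the metal, H3 belongs to the methanol and N2 to the ethylamino group on the ring: the contact H3···N2 moves from 1.7 Å in the reactant form to 1.7 Å at the saddle and to 1.6 Å in the product form.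

Three things to carry along. Zero-point energy is left out of the electronic energies, and a hydrogen moves in this step. Forms with the ligands rearranged were not computed. One barrier of the step, forward or back, is near the error of the method.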